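Notes to self, the step on the page: `COC(OC)[C:6]1=[CH:1][C:3](=O)[C@H:4]1C>>COC(OC)/[C:6]([CH:1]=[C:3]=O)=[CH:4]\C`.

The forecaster reasoned that nothing would be transferred here, only a reorganisation of electrons around the ring. That was the first thought on seeing the two structures, before any estimate of height or distance.

I should read the drawing properly before going on. The reactant holds a four-membered ring with a carbonyl group in it. C3 is the carbonyl carbon, C4 is the saturated ring carbon with the methyl group, C6 is the ring carbon with the dimethoxymethyl group, and C1 is the ring carbon with one hydrogen. C3-C4 breaks. C3-C1 rises to a double bond, C6-C4 rises to a double bond, and C1-C6 drops to a single bond. In the drawn product the ring is gone. C3 now stands at the end of a chain, bonded to C1 and to its oxygen, while the dimethoxymethyl group stays on C6 and the methyl group stays on C4.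

As drawn, from left to right, this step is an electrocyclic ring opening of a cyclobutenone to a vinylketene.

Next came the height of the barrier. The forecaster pictured the methyl group on C4 rotating outward as the bond broke. That sense of rotation should carry no extra penalty. The methyl group should even help slightly by stabilizing the double bond developing at C4, and the barrier should then come out a little under that of the unsubstituted ring. The dimethoxymethyl group on C6 was expected to be a spectator with a mild pull through the sigma framework and little effect on the barrier.

Then the geometry. The forecaster pictured the breaking bond at the saddle point as stretched well past a normal single bond and still short of separation. The step was expected to be close to balanced in energy, and the forecaster concluded that the transition state would sit centrally on the path.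

Now the calculation, starting with the shape of the path. The path has a single stage. The optimised saddle point has a single imaginary frequency of 584i cm-1.

How stretched is the breaking bond at the top? The computed structures have C3-C4 at 1.57 Å at the reactant end of the path and C3-C4 at 2.07 Å at the transition state. The forecast of 2.10 Å for C3-C4 was 0.03 Å too long, which counts as a hit.

How far have the bonds got at the saddle point? Charges are IAO charges and bond orders are Wiberg bond orders in the IAO basis, at B3LYP-D3(BJ)/def2-SVP. The breaking bond carries a C3-C4 bond order of 0.45 at the transition state, and C3-C4 has covered 54% of the way to its product bond order. The other three bonds worth reading here carry a C3-C1 bond order of 1.33, a C6-C4 bond order of 1.30 and a C1-C6 bond order of 1.41. The blind forecast that the transition state would be central holds: the transition state is central.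

What happens to the charges on the two carbons of the breaking bond? The calculation has C3 with a charge of 0.37 e at the reactant end of the path and C3 with a charge of 0.38 e at the transition state. On the methyl-bearing carbon it has C4 with a charge of -0.15 e at the reactant end of the path and C4 with a charge of -0.20 e at the transition state.

Energies come last, and the convention needs writing down before any of them. What follows is electronic energy at ωB97M-V/def2-TZVP on geometries from B3LYP-D3(BJ)/def2-SVP in the gas phase wherever nothing else is named, with each barrier counted from the minimum at the reactant end of the path.

Does the step cost energy overall? The two ends of the path are linked by a reaction energy in electronic energy between the minima at the two ends of the path at ωB97M-V/def2-TZVP//B3LYP-D3(BJ)/def2-SVP in the gas phase that comes to 0.3 kcal/mol.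

What does a surrounding medium do to the climb? Going from the gas phase to a conductor-like polarizable continuum model of acetonitrile at B3LYP-D3(BJ)/def2-SVP, in electronic energy, raises the barrier, counted from the reactant at its lowest located minimum, by 1.8 kcal/mol. With the second model, going from the gas phase to the SMD (solvation model based on density) continuum model of acetonitrile at B3LYP-D3(BJ)/def2-SVP, in electronic energy, raises the barrier, counted from the reactant at its lowest located minimum, by 2.1 kcal/mol. For the other medium, going from the gas phase to a conductor-like polarizable continuum model of toluene at B3LYP-D3(BJ)/def2-SVP, in electronic energy, moves the barrier, counted from the reactant at its lowest located minimum, by 1.0 kcal/mol, which counts as about the same. The second model there gives this: going from the gas phase to the SMD (solvation model based on density) continuum model of toluene at B3LYP-D3(BJ)/def2-SVP, in electronic energy, raises the barrier, counted from the reactant at its lowest located minimum, by 1.3 kcal/mol.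

And how high is the barrier from one functional to the next? Keeping the structures of the saddle point and of the minima on both sides as B3LYP-D3(BJ)/def2-SVP gave them, the barrier in electronic energy above the minimum at the reactant end of the path in the gas phase is 24.3 kcal/mol at B3LYP-D3(BJ)/def2-SVP, 27.0 kcal/mol at M06-2X/def2-TZVP, 26.7 kcal/mol at PBE0-D3(BJ)/def2-SVP, 26.1 kcal/mol at PBE0-D3(BJ)/def2-TZVP and 27.9 kcal/mol at ωB97M-V/def2-TZVP. The blind forecast of 28.0 kcal/mol for the barrier in electronic energy above the minimum at the reactant end of the path at ωB97M-V/def2-TZVP//B3LYP-D3(BJ)/def2-SVP in the gas phase was 0.1 kcal/mol too high, which counts as a hit.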